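On the left of `O=[C:2]1[CH:9]=[CH:4][C@@H:5]1C1CCC1>>O=[C:2]=[CH:9]/[CH:4]=[CH:5]/C1CCC1`, a carbonyl oxygen sits on C2 and a cyclobutyl group on C5, the two atoms whose bond is drawn to break; C5 is a stereocentre. The step drawn here, read from left to right, is an electrocyclic ring opening of a cyclobutenone to a vinylketene. The reactant `O=[C:2]1[CH:9]=[CH:4][C@@H:5]1C1CCC1` is a four-membered ring in which C9 and C4 share the double bond and C2 is joined to C5 by a single bond. The product `O=[C:2]=[CH:9]/[CH:4]=[CH:5]/C1CCC1` is an open chain with the carbonyl oxygen at one end and the cyclobutyl group at the other. C2-C5 breaks, and no new bond joins atoms that were apart in the reactant. C2-C9 rises to a double bond, which gives the ketene unit of oxygen, C2 and C9. C4-C5 rises to a double bond, and C9-C4 drops to a single bond. In the product, C5 is a doubly bonded carbon and no longer a stereocentre, and its cyclobutyl group stands trans to C9 across C4-C5 as drawn. A single level serves throughout, B3LYP-D3(BJ)/def2-SVP in the gas phase, for geometries and harmonic frequencies too; throughout this class one molecule becomes another; both reaction energies are differences between the reactant and the product, each at its lowest located minimum, product side less reactant side; free energies are for ideal gases at 298.15 K, each species at 1 atm. This step's reaction energy is -6.1 kcal/mol in electronic energy and -8.3 kcal/mol in free energy: a correction of -2.2 kcal/mol. By itself the entropy term is -1.7 kcal/mol: no molecule is gained or lost, so little free motion is traded for vibration or back; zero-point energy and thermal enthalpy make up the other -0.5 kcal/mol of the correction. Whatever the class, over 14,077 computed steps in which one molecule becomes another, the largest with 26 non-hydrogen atoms, the correction has a median of 0.0 kcal/mol, and four in five lie between -1.7 kcal/mol and +2.8 kcal/mol; a step of an unknown class can go by its electronic reaction energy alone, give or take 2.8 kcal/mol. The 919 steps counted for this class have their median correction at -1.8 kcal/mol, and four in five of the corrections lie between -2.7 kcal/mol and -0.9 kcal/mol; this step lies inside that range. To estimate the reaction energy in free energy of a further step of this class, take 1.8 kcal/mol off its electronic reaction energy and allow 0.9 kcal/mol (how far that range reaches from its median); the two margins come from how far the corrections scatter; the error of the level itself is in neither. Here the rule by the count of molecules leaves -6.1 kcal/mol as it stands, and the calculation gives -8.3 kcal/mol: a gap of 2.2 kcal/mol, inside that rule's margin of 2.8 kcal/mol. The class's rule yields -6.1 kcal/mol less 1.8 kcal/mol, that is -7.9 kcal/mol, and leaves 0.4 kcal/mol to the computed -8.3 kcal/mol: inside the class's margin of 0.9 kcal/mol; here the class's rule comes nearer.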